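Start with the drawing: `Br[C:2]([CH:3]=[CH2:7])=[CH2:1].Clc1ccc(C[CH:4]=[O:9])cc1>>Clc1ccc(C[C@H:4]2[CH2:7][CH:3]=[C:2](Br)[CH2:1][O:9]2)cc1`. Bromine sits on C2, which is flanked by the methylene end C1 and by C3. C7 is the other methylene end, bonded to C3. C4, the aldehyde carbon, carries one hydrogen, O9 and a benzylic methylene attached to a chlorophenyl ring. Two bonds form, C7-C4 and C1-O9. C3-C2 rises to a double bond. C7-C3, C2-C1 and C4-O9 each drop to a single bond. The reacting atoms make a ring of six atoms at the transition state, on the exo path.

The step drawn here, read from left to right, is a hetero-Diels-Alder reaction of a diene with a heterodienophile.

How high should the saddle point lie? The forecaster reasoned that the benzylic group on C4 would be roughly neutral electronically. The forecaster reasoned that bromine on C2 would give only mild withdrawal. The forecaster judged neither partner well matched for a fast reaction. It expected a sluggish step, held back by the strong carbonyl bond and a lagging oxygen end. For the energy balance, the forecaster reasoned that two pi bonds would be traded for two sigma bonds. It expected the strong carbonyl pi bond to make that exchange less favourable than in an all-carbon case.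

Convention for these notes: energies are given in electronic energy at ωB97M-V/def2-TZVP//B3LYP-D3(BJ)/def2-SVP in the gas phase and a barrier is counted from the separated molecules, unless something else is named. The calculation gives a barrier that comes to 25.4 kcal/mol in electronic energy above the separated molecules at ωB97M-V/def2-TZVP//B3LYP-D3(BJ)/def2-SVP in the gas phase. The blind forecast of 31.0 kcal/mol for the barrier in electronic energy above the separated molecules at ωB97M-V/def2-TZVP//B3LYP-D3(BJ)/def2-SVP in the gas phase turned out 5.6 kcal/mol too high.

Now walk along the kinds of energy for this same saddle point. The next rung is a barrier that comes to 27.7 kcal/mol in electronic energy with zero-point energy above the separated molecules at ωB97M-V/def2-TZVP//B3LYP-D3(BJ)/def2-SVP in the gas phase. After that stands a barrier that comes to 26.7 kcal/mol in enthalpy above the separated molecules at ωB97M-V/def2-TZVP//B3LYP-D3(BJ)/def2-SVP in the gas phase.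

The free energy of activation is the gap in free energy between the saddle point and the starting state, the quantity that sets the rate. Its first version is a barrier that comes to 41.5 kcal/mol in free energy (harmonic, 1 atm) above the separated molecules at ωB97M-V/def2-TZVP//B3LYP-D3(BJ)/def2-SVP in the gas phase. Treating the low modes after Grimme gives a barrier that comes to 42.4 kcal/mol in free energy (low modes after Grimme, 1 atm) above the separated molecules at ωB97M-V/def2-TZVP//B3LYP-D3(BJ)/def2-SVP in the gas phase. Changing the standard state gives a barrier that comes to 39.6 kcal/mol in free energy (harmonic, 1 M) above the separated molecules at ωB97M-V/def2-TZVP//B3LYP-D3(BJ)/def2-SVP in the gas phase, and with the Grimme treatment a barrier that comes to 40.5 kcal/mol in free energy (low modes after Grimme, 1 M) above the separated molecules at ωB97M-V/def2-TZVP//B3LYP-D3(BJ)/def2-SVP in the gas phase.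

Now the starting point of the count. Moving the zero to the complex gives a barrier that comes to 28.0 kcal/mol in electronic energy above the complex of the two partners at ωB97M-V/def2-TZVP//B3LYP-D3(BJ)/def2-SVP in the gas phase. With the Grimme treatment, the same zero gives a barrier that comes to 32.0 kcal/mol in free energy (low modes after Grimme, 1 atm) above the complex of the two partners at ωB97M-V/def2-TZVP//B3LYP-D3(BJ)/def2-SVP in the gas phase. Counted from the complex of the two partners the barrier in electronic energy at B3LYP-D3(BJ)/def2-SVP in the gas phase is 3.7 kcal/mol higher than counted from the separated molecules. The depth of the complex is no sharp number here: in a double-zeta basis close partners borrow each other's basis functions, and that lowers both the complex and the transition state by a few kcal/mol against the separated molecules.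

Last, where the step leads. The path closes with a reaction energy that comes to -27.3 kcal/mol in electronic energy between the minima at the two ends of the path at ωB97M-V/def2-TZVP//B3LYP-D3(BJ)/def2-SVP in the gas phase. The geometry method reports a reaction energy that comes to -26.1 kcal/mol in electronic energy between the minima at the two ends of the path at B3LYP-D3(BJ)/def2-SVP in the gas phase. The two sides show a reaction energy that comes to -29.9 kcal/mol in electronic energy between the separate, relaxed molecules of the two sides at ωB97M-V/def2-TZVP//B3LYP-D3(BJ)/def2-SVP in the gas phase. As for the overall energy change, the blind forecast of -17.0 kcal/mol for the reaction energy in electronic energy between the separate, relaxed molecules of the two sides at ωB97M-V/def2-TZVP//B3LYP-D3(BJ)/def2-SVP in the gas phase turned out 12.9 kcal/mol too high.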